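`C=[C:1](C)[CH:5](N)[NH:6][NH2:3]`

C1-H3, C5-C1 and N3-H3 are the bonds you have to make and break in `C=[C:1](C)[CH:5](N)[NH:6][NH2:3]>>[H]/[N:3]=[NH+:6]/[CH-:5]N.C=[CH:1]C`. This step is classed by the bonds that change in it: a carbon-hydrogen bond forms, a carbon-carbon bond breaks, a hydrogen-nitrogen bond breaks and a nitrogen-nitrogen single bond becomes a double bond; the other members are steps that start from one molecule, taken from a public data set and computed anew, that share this pattern. The class takes in which changing bonds share an atom and leaves out all else in a structure; in size the members go up to 10 non-hydrogen atoms. What do you start from? The reactant is one open-chain molecule, a substituted hydrazine. Look at C5 in it: this carbon bears an amino group, one hydrogen, N6 and C1. And C1? It is an alkene carbon, with a methyl group and a double bond to a methylene end. N6 bears one hydrogen and is joined to N3, and N3 bears two hydrogens, of which H3 is one. Where does H3 go? You find it on N3 in the reactant and on C1 in the product, so N3-H3 breaks and C1-H3 forms. C5-C1 breaks in the same step, and the one molecule becomes two. At the saddle point the reacting atoms C1, C5, N6, N3 and H3 form a ring of five atoms. What is new on the product side? One product is propene, where C1 now bears the former H3. The other is a species with two formal charges: N6-N3 rises to a double bond, N3 now bears one hydrogen, N6 bears a formal positive charge, and C5 bears a formal negative charge next to its amino group and its hydrogen. Measured from the minimum at the reactant end of the path, the two barriers share one level, B3LYP-D3(BJ)/def2-SVP in the gas phase, which also gave geometries and harmonic frequencies; in this class one molecule passes through the saddle point. Zero-point energy is what a molecule's vibrations keep at absolute zero; a barrier takes in its change from starting point to saddle point. -5.1 kcal/mol: that is the correction of this step, whose barrier is 54.6 kcal/mol in electronic energy and 49.5 kcal/mol with zero-point energy. Counted over 51 of the class's steps, the correction has a median of -5.3 kcal/mol; the middle four fifths reach from -6.0 kcal/mol to -4.7 kcal/mol; the step told here lies inside that range. To estimate a further step of this class, take 5.3 kcal/mol off its electronic barrier and expect to be within 0.7 kcal/mol, as for at least four in five counted steps. 54.6 kcal/mol less 5.3 kcal/mol leaves 49.3 kcal/mol; computed: 49.5 kcal/mol; the gap, 0.2 kcal/mol, lies inside the margin. With the geometries unchanged, a better level, ωB97M-V/def2-TZVP, gives this step an electronic barrier of 64.2 kcal/mol.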